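Start with the alkyne `[CH:2]#[C:4]C(C)C`. Its triple bond joins C2 and C4. C2 is the terminal carbon and bears one hydrogen atom. C4 bears an isopropyl group, a branched carbon with two methyl groups. The partner is the borane `[BH:5]1OCCO1`, a five-membered ring of one boron, two oxygens and two carbons. The two oxygens of that ring are joined through a two-carbon bridge. Its boron, B5, is bonded to both ring oxygens and to H5, and that hydrogen is the one atom on B5 outside the ring.

Drawn in full with labels, the step is `CC(C)[C:4]#[CH:2].C1CO[BH:5]O1>>CC(C)/[CH:4]=[CH:2]/[B:5]1OCCO1`. The step drawn here, read from left to right, is a hydroboration of an alkyne by a free monomeric borane, boron and hydrogen adding to one side over four centres.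

Reading the two sides against each other gives the list of changes. A new bond C2-B5 forms, and a new bond C4-H5 forms. B5-H5 breaks, so H5 ends on C4. The link between C2 and C4 is drawn triple on the left and double on the right. The boron ring stays whole in the drawing, and the isopropyl group stays on C4. On the right, C2 bears B5 and its own hydrogen, C4 bears the former H5 and the isopropyl group, and the drawing places B5 and the isopropyl group on opposite sides of the double bond. What stays open is the height of the path, the place of its summit and the distance the bonds have come there.

What follows is electronic energy at B3LYP-D3(BJ)/def2-SVP in the gas phase, with each barrier counted from the complex of the two partners, wherever nothing else is named. Charges are IAO charges and bond orders are Wiberg bond orders in the IAO basis.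

Take the four atoms C2, B5, C4 and H5 along the path: at 25% of the stretch of the path in which the bonds change, the electronic energy at B3LYP-D3(BJ)/def2-SVP in the gas phase is 28.4 kcal/mol above the complex of the two partners, with C2-B5 at 2.00 Å (bond order 0.30), C4-H5 at 2.11 Å (0.01), B5-H5 at 1.22 Å (0.87).

Where does the transition state lie? The transition state is reached at 42% of the stretch of the path in which the bonds change.

How high does it stand? The climb comes out as a barrier of 36.3 kcal/mol above the complex of the two partners, in electronic energy at B3LYP-D3(BJ)/def2-SVP in the gas phase. Beside it stands a barrier of 36.5 kcal/mol above the complex of the two partners, in electronic energy at ωB97M-V/def2-TZVP//B3LYP-D3(BJ)/def2-SVP in the gas phase.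

How far have the forming and breaking bonds changed there? At the transition state the three forming and breaking bonds stand, on average, at 34% of their change in bond order; under 40% counts as early and over 60% as late, so it is early; the per cent of the stretch measures something else, the place on the way. The path runs in one stage.

How do C2-B5, C4-H5 and B5-H5 stand at a point beyond the transition state? At 74% of the stretch of the path in which the bonds change, the electronic energy at B3LYP-D3(BJ)/def2-SVP in the gas phase is 5.4 kcal/mol above the complex of the two partners, with C2-B5 at 1.53 Å (bond order 0.91), C4-H5 at 1.13 Å (0.79), B5-H5 at 1.68 Å (0.12). The point at 74% of that stretch is not the path's end: its energy stands 51.6 kcal/mol above the minimum at the product end of the path. The calculation gives a -46.2 kcal/mol reaction energy between the minima at the two ends of the path, in electronic energy at B3LYP-D3(BJ)/def2-SVP in the gas phase.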